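I begin with the drawing: `N#CC[C:7]#[N+:5][S-:6].CS(=O)(=O)/[N:1]=[CH:4]/C>>CS(=O)(=O)[N:1]1[S:6][N:5]=[C:7](CC#N)[C@@H:4]1C`. C7 carries a methylene with a cyano group on it. N5 sits between C7 and S6. N5 bears the formal positive charge and S6 the formal negative one. On the other partner, C4 carries a methyl group and one hydrogen, and N1 carries the methanesulfonyl group. I read off two new bonds: C7-C4 forms and S6-N1 forms. C4-N1 drops to a single bond. The triple link C7-N5 is drawn double in the product. The product as drawn holds a five-membered ring.

How high does the saddle point stand over the two partners? And how far does that figure move when the kind of energy or the level changes? I name the step before I answer.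

The step drawn here, read from left to right, is a 1,3-dipolar cycloaddition of a nitrile sulfide to an imine.

This way round is one of two ways in which these two partners could add; calculation alone does not settle which way such partners take in an experiment.

I settle my ground rules now: unless something else is named, barriers are counted from the separated molecules and given in electronic energy, in the gas phase, at ωB97M-V/def2-TZVP//B3LYP-D3(BJ)/def2-SVP. On that footing the calculation gives a 9.2 kcal/mol barrier in electronic energy above the separated molecules at ωB97M-V/def2-TZVP//B3LYP-D3(BJ)/def2-SVP in the gas phase.

Now I walk through the kinds of energy, one at a time. Zero-point energy is the vibrational energy that a molecule keeps even in its lowest vibrational state. I put it in and find a 10.3 kcal/mol barrier in electronic energy with zero-point energy above the separated molecules at ωB97M-V/def2-TZVP//B3LYP-D3(BJ)/def2-SVP in the gas phase. Enthalpy is my next stop, with a 9.7 kcal/mol barrier in enthalpy above the separated molecules at ωB97M-V/def2-TZVP//B3LYP-D3(BJ)/def2-SVP in the gas phase. Free energy comes now, and the saddle point stands at a 24.0 kcal/mol barrier in free energy (harmonic, 1 atm) above the separated molecules at ωB97M-V/def2-TZVP//B3LYP-D3(BJ)/def2-SVP in the gas phase. I turn to the low modes, and the Grimme treatment brings a 24.6 kcal/mol barrier in free energy (low modes after Grimme, 1 atm) above the separated molecules at ωB97M-V/def2-TZVP//B3LYP-D3(BJ)/def2-SVP in the gas phase. Then I move the standard state, and the harmonic route shows a 22.1 kcal/mol barrier in free energy (harmonic, 1 M) above the separated molecules at ωB97M-V/def2-TZVP//B3LYP-D3(BJ)/def2-SVP in the gas phase. The same move with the Grimme low modes lands on a 22.7 kcal/mol barrier in free energy (low modes after Grimme, 1 M) above the separated molecules at ωB97M-V/def2-TZVP//B3LYP-D3(BJ)/def2-SVP in the gas phase.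

Now I hold the geometries still and swap the level. On the geometries optimised at B3LYP-D3(BJ)/def2-SVP, the saddle point's and those of the minima on both sides, the barrier in electronic energy above the separated molecules in the gas phase comes to 2.3 kcal/mol at B3LYP-D3(BJ)/def2-SVP, 4.5 kcal/mol at B3LYP-D3(BJ)/6-31G(d), 8.9 kcal/mol at M06-2X/6-31G(d), 12.1 kcal/mol at ωB97X-D/def2-TZVP and 9.2 kcal/mol at ωB97M-V/def2-TZVP. I line the levels up, one by one, against the level of the geometries. From B3LYP-D3(BJ)/def2-SVP to B3LYP-D3(BJ)/6-31G(d)//B3LYP-D3(BJ)/def2-SVP the barrier, counted from the separated molecules, rises by 2.2 kcal/mol; both barriers are in electronic energy in the gas phase. Next in line: from B3LYP-D3(BJ)/def2-SVP to M06-2X/6-31G(d)//B3LYP-D3(BJ)/def2-SVP the barrier, counted from the separated molecules, rises by 6.6 kcal/mol; both barriers are in electronic energy in the gas phase. And the third comparison: from B3LYP-D3(BJ)/def2-SVP to ωB97X-D/def2-TZVP//B3LYP-D3(BJ)/def2-SVP the barrier, counted from the separated molecules, rises by 9.8 kcal/mol; both barriers are in electronic energy in the gas phase.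

I turn to where the step leads. The step has a -20.1 kcal/mol reaction energy in electronic energy between the minima at the two ends of the path at B3LYP-D3(BJ)/def2-SVP in the gas phase. The path ends with a -29.8 kcal/mol reaction energy in electronic energy between the minima at the two ends of the path at ωB97M-V/def2-TZVP//B3LYP-D3(BJ)/def2-SVP in the gas phase.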